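Let us take one molecule together, and before anything changes you tell me what it is. The first structure is `CC(N)NC(N)=O`; with labels on the atoms that matter it is written `C[CH:2]([NH2:8])[NH:3][C:6](N)=[O:1]`. Take it from the left. A methyl group sits on C2, and C2 also carries the hydrogen H2, the amino nitrogen N8 and the nitrogen N3. N3 has one hydrogen of its own and is bonded to C6. What is C6? It is a carbonyl carbon, doubly bonded to O1 and bearing an unlabelled amino group as its third neighbour. The drawing has no ring and no formal charge anywhere.

Which of several like atoms carries a label into the next step is our convention, no finding; otherwise an atom keeps its label throughout. From the first structure to the last, by the labels: C6-H2, N8-C6 and C2-O1 are there at the end and were not at the start; C2-H2, N3-C6 and C2-N8 were there at the start and are not at the end.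

That leaves you with questions. Which of these changes belongs to which step? What molecules stand at the joint of the two steps? How far has each bond come at each saddle point, and how high do the saddle points lie?

Take the first step. In step 1 C6-H2 forms and C2-H2 and N3-C6 break. Which atoms take part? They are C2, N3, C6 and H2, and at the transition state these reacting atoms form a ring of four atoms. The drawing of the reactant tells you how they hang together: H2 sits on C2, C2 is bonded to N3, and N3 is bonded to C6. Now draw the product side. You get two molecules, `[H]/N=C(\C)N` and `NC=O`, or with labels `[H]/[N:3]=[C:2](\C)[NH2:8]` and `N[CH:6]=[O:1]`. In the one with the methyl group, C2 keeps N8 as its amino group and bears no hydrogen, and C2-N3 rises to a double bond. In the second molecule, C6 holds the former H2 beside O1 and the unlabelled amino group.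

Now you want numbers, and numbers need their conventions. The energies are electronic energies, without zero-point or thermal corrections; the level is B3LYP-D3/TZVP, the medium the gas phase; a barrier counts from the side before its step, each molecule optimised on its own. Energies: the RGD1 data set's own, at B3LYP-D3/TZVP; bond orders and charges: ours, at B3LYP-D3(BJ)/def2-SVP on its geometries; the set tied each saddle point to its reaction by a trained classifier and reports no path followed from any of them at a DFT level.

What does the saddle point look like? One note on terms: charges are IAO charges and bond orders are Wiberg bond orders in the IAO basis, at B3LYP-D3(BJ)/def2-SVP on the data set's geometries. The optimised structure has 1.33 Å for C6-H2 and 1.60 Å for C2-H2 and 1.55 Å for N3-C6 at the saddle point of step 1. In bond orders you find C6-H2 with a bond order of 0.51, C2-H2 with a bond order of 0.29 and N3-C6 with a bond order of 0.80. For the fourth bond of the ring the calculation finds C2-N3 with a bond order of 1.08. And how high does this lie? Computed, it comes to a barrier of 77.5 kcal/mol for step 1. Beside it stands a reaction energy of 16.2 kcal/mol for step 1. For the way back you have a reverse barrier of 61.3 kcal/mol for step 1.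

Now the second step, which has the two molecules `[H]/[N:3]=[C:2](\C)[NH2:8]` and `N[CH:6]=[O:1]` as its reactants. In step 2 N8-C6 and C2-O1 form and C2-N8 breaks. Where do these atoms sit in the reactants? N8 is the amino nitrogen on C2, and O1 is the carbonyl oxygen on C6. N8 and C6 belong to two molecules there, likewise C2 and O1. The reacting atoms C2, N8, C6 and O1 form a ring of four atoms at the transition state. The product is one molecule, `[H]/N=C(\C)OC(N)N`, with labels `[H]/[N:3]=[C:2](\C)[O:1][CH:6](N)[NH2:8]`. Read it off atom by atom. C2 has its methyl group and its double bond to N3, and in place of N8 it is bonded to O1. O1 bridges C2 and C6, and C6-O1 drops to a single bond. C6 carries the former H2, N8 and the unlabelled amino group: two amino groups on one carbon.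

What about this saddle point? Its geometry shows 1.52 Å for N8-C6 and 1.72 Å for C2-O1 and 1.70 Å for C2-N8 at the saddle point of step 2. In bond orders that is N8-C6 with a bond order of 0.87, C2-O1 with a bond order of 0.53 and C2-N8 with a bond order of 0.63. The carbon-oxygen bond of the former carbonyl group appears as C6-O1 with a bond order of 1.04. And the height? The climb comes out as a barrier of 57.8 kcal/mol for step 2. Next to it you can set a reaction energy of 10.0 kcal/mol for step 2. The back reaction has a reverse barrier of 47.8 kcal/mol for step 2.

The last structure is reached, and you can lay the two steps end to end on one scale.

We have joined these steps, which the data set holds as separate entries: one entry's product side is the next entry's reactant side, and its energies in the two entries agree within 0.05 kcal/mol. The numbers do not say that a molecule would take this road.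

One group of statements deals with the sides of this chain of steps and with the barriers. At the joint you have the products of step 1 lying 16.2 kcal/mol above the starting molecule. The end of this chain lies 26.2 kcal/mol above the starting molecule. Step 1 has the largest barrier, 77.5 kcal/mol, which is also the largest rise to any later saddle point: judged by electronic energy, it is the slowest step of this chain.

The remaining statements deal with the saddle points on that common scale. The highest point of this chain is the saddle point of step 1, 77.5 kcal/mol above the starting molecule. On the second saddle point: step 2's barrier, 57.8 kcal/mol, is counted from the products of step 1, which lie 16.2 kcal/mol above the starting molecule: so the saddle point of step 2 lies 74.0 kcal/mol above the starting molecule.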